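What does this nitrone do with this nitrile, and how far does its barrier depend on the way the calculation is done?

Look first at what the drawing puts on and beside the reacting atoms: `CC[N+:5](=[CH2:3])[O-:9].Fc1cc(F)cc([C:2]#[N:1])c1>>CC[N:5]1[CH2:3][N:1]=[C:2](c2cc(F)cc(F)c2)[O:9]1`. As drawn, from left to right, this step is a 1,3-dipolar cycloaddition of a nitrone to a nitrile.

Take the nitrone. N5 carries a formal positive charge and three groups: an ethyl group, the methylene carbon C3 through a double bond, and O9 through a single bond. O9 bears the formal negative charge. C3 has two hydrogens and nothing beyond N5. The ethyl group is the one substituent of the nitrone, and it stands on nitrogen, next to both of the ends C3 and O9.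

Now take the nitrile. Its cyano group has C2 triply bonded to N1, and N1 is the terminal atom. C2 is attached to a benzene ring. That ring carries two fluorine atoms, each meta to the carbon that bears the cyano group, and both ring positions next to that carbon hold hydrogen.

Two bonds form between the molecules. C3-N1 joins the methylene carbon to the nitrile nitrogen, and O9-C2 joins the oxygen to the nitrile carbon. Within the old molecules, C3-N5 drops to a single bond and N1-C2 drops to a double bond.

New in the product is a five-membered ring of N5, C3, N1, C2 and O9, and the formal charges are gone. N5 is a neutral ring nitrogen with its ethyl group, C3 is a methylene between two nitrogens, and C2 bears the fluorinated benzene ring.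

Both barriers are electronic energies in the gas phase, counted from the separated molecules, on geometries from B3LYP-D3(BJ)/def2-SVP. 11.4 kcal/mol at M06-2X/def2-TZVP, 10.5 kcal/mol at ωB97M-V/def2-TZVP: this step's barrier moves by -0.9 kcal/mol between the two. For that change the class's median is -1.3 kcal/mol over 49 steps computed alike; eight of ten lie between -1.9 kcal/mol and -0.8 kcal/mol; this step lies inside that span. In eight of ten or more of these steps the class's median, added to the barrier at M06-2X/def2-TZVP, gave the barrier at ωB97M-V/def2-TZVP to within 0.6 kcal/mol: on a next step of the class computed alike allow for that much. This step's own sum, 10.1 kcal/mol, misses its barrier at ωB97M-V/def2-TZVP by 0.4 kcal/mol: within the allowance; with nothing added the two barriers lie 0.9 kcal/mol apart; this step is itself among the 49 steps counted.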